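`[H]/N=C\[CH:5](C)[CH:7](O)[C-:9]=[NH2+:4]`

Two bonds carry this step: C5-C9 forms and C5-C7 breaks. In the starting material `[H]/N=C\[CH:5](C)[CH:7](O)[C-:9]=[NH2+:4]`, C5 bears a methyl group and the imine arm, and it is attached to C7, the carbon with the hydroxyl group. C7 in turn is attached to C9, which is drawn with a negative charge and a double bond to the positively charged N4. In the product `[H]/N=C\[CH:5](C)/[C:9]([NH2:4])=[CH:7]\O`, C5 is bonded to C9, so the whole carbon group has moved from C7 to its neighbour. The drawing also changes around the migration: C9-N4 drops to a single bond, leaving a plain amino group, and C9-C7 rises to a double bond, giving an enol that carries the amine on one end and the hydroxyl group on the other.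

At the saddle point C5, C7 and C9 form a three-membered ring of reacting atoms, while the change at C9-N4 lies outside that ring.

What does it cost to pass a carbon group across like this? How does the product end of the path compare in energy with the starting end? And how does the answer depend on the level chosen for the energy?

A word on conventions comes before any energy: the level is B3LYP-D3(BJ)/def2-SVP in the gas phase and the energies are given in electronic energy, unless something else is named; a barrier is counted from the minimum at the reactant end of the path. The saddle point and the minima on either side of it were optimised at that level, and every other level is a single-point energy on those structures.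

For the geometry's own level the calculation gives a 33.8 kcal/mol barrier in electronic energy above the minimum at the reactant end of the path at B3LYP-D3(BJ)/def2-SVP in the gas phase. The step comes with a reaction energy in electronic energy between the minima at the two ends of the path at B3LYP-D3(BJ)/def2-SVP in the gas phase that comes to -34.6 kcal/mol.

Next is the level of the same name minus the dispersion correction, where the result is a 34.4 kcal/mol barrier in electronic energy above the minimum at the reactant end of the path at B3LYP/def2-SVP//B3LYP-D3(BJ)/def2-SVP in the gas phase. Set against the starting level, in electronic energy in the gas phase, the change from B3LYP-D3(BJ)/def2-SVP to B3LYP/def2-SVP//B3LYP-D3(BJ)/def2-SVP moves the barrier, counted from the minimum at the reactant end of the path, by 0.5 kcal/mol, which counts as about the same. The two ends of the path are separated by a reaction energy in electronic energy between the minima at the two ends of the path at B3LYP/def2-SVP//B3LYP-D3(BJ)/def2-SVP in the gas phase that comes to -34.6 kcal/mol.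

The third level has both another name and another basis set. It yields a 38.3 kcal/mol barrier in electronic energy above the minimum at the reactant end of the path at ωB97M-V/def2-TZVP//B3LYP-D3(BJ)/def2-SVP in the gas phase, along with a reaction energy in electronic energy between the minima at the two ends of the path at ωB97M-V/def2-TZVP//B3LYP-D3(BJ)/def2-SVP in the gas phase that comes to -31.9 kcal/mol. As for the barrier, in electronic energy in the gas phase, the change from B3LYP-D3(BJ)/def2-SVP to ωB97M-V/def2-TZVP//B3LYP-D3(BJ)/def2-SVP raises the barrier, counted from the minimum at the reactant end of the path, by 4.5 kcal/mol.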